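A: The bonds to make and break, read off `C[C:7](=[CH2:3])[CH-:2][N+:9](c1cccc([N+](=O)[O-])c1)=[CH2:5]>>C[C:7]1=[CH:2][N:9](c2cccc([N+](=O)[O-])c2)[CH2:5][CH2:3]1`: C5-C3 forms, and no bond is lost outright.

B: That is one new bond between the two methylene ends, C5 on N9 and C3 on C7. What happens to the chain between them?

A: N9-C5 drops to a single bond, C7-C3 drops to a single bond, and C2-C7 rises to a double bond. C2 carries the formal negative charge and N9 the formal positive charge in the open form, and the product has neither. Its five-membered ring holds C7, C2, N9, C5 and C3.

B: What is the step called?

A: As drawn, from left to right, this step is a 1,5-electrocyclisation of a C-vinyl azomethine ylide.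

B: Where do the structures come from?

A: The saddle point and the minima on both sides were optimised at B3LYP-D3(BJ)/def2-SVP in gas phase. Every other level here is a single point on those geometries.

B: Then three questions are open. How high is the barrier at each level, what reaction energy does each level give, and how far does each level stand from the geometry's own?

A: Unless something else is named, an energy here is an electronic energy at B3LYP-D3(BJ)/def2-SVP in the gas phase, and a barrier is counted from the reactant at its lowest located minimum. For the closure of C5-C3 the calculation finds a barrier of 7.6 kcal/mol at B3LYP-D3(BJ)/def2-SVP in the gas phase, in electronic energy, above the reactant at its lowest located minimum.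

B: Keep the functional and change the basis set.

A: Ring closure then takes a barrier of 6.7 kcal/mol at B3LYP-D3(BJ)/6-31G(d)//B3LYP-D3(BJ)/def2-SVP in the gas phase, in electronic energy, above the reactant at its lowest located minimum.

B: Now the next functional, with both of its basis sets.

A: The closure of C5-C3 costs a barrier of 6.7 kcal/mol at PBE0-D3(BJ)/def2-SVP//B3LYP-D3(BJ)/def2-SVP in the gas phase, in electronic energy, above the reactant at its lowest located minimum. With the other basis set, ring closure takes a barrier of 7.6 kcal/mol at PBE0-D3(BJ)/def2-TZVP//B3LYP-D3(BJ)/def2-SVP in the gas phase, in electronic energy, above the reactant at its lowest located minimum.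

B: And the remaining pair of levels?

A: Here the closure costs a barrier of 6.8 kcal/mol at M06-2X/6-31G(d)//B3LYP-D3(BJ)/def2-SVP in the gas phase, in electronic energy, above the reactant at its lowest located minimum. The final level of the series gives a barrier of 8.3 kcal/mol at M06-2X/6-311+G(d,p)//B3LYP-D3(BJ)/def2-SVP in the gas phase, in electronic energy, above the reactant at its lowest located minimum.

B: Now the other end of the step, the ring itself, in the same order of levels.

A: For the path from the open form to the ring, the calculation has a reaction energy of -48.6 kcal/mol at B3LYP-D3(BJ)/def2-SVP in the gas phase, in electronic energy, between the reactant and the product, each at its lowest located minimum. Changing the basis set gives a reaction energy of -49.6 kcal/mol at B3LYP-D3(BJ)/6-31G(d)//B3LYP-D3(BJ)/def2-SVP in the gas phase, in electronic energy, between the reactant and the product, each at its lowest located minimum.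

B: And the other two pairs?

A: The next pair gives a reaction energy of -55.1 kcal/mol at PBE0-D3(BJ)/def2-SVP//B3LYP-D3(BJ)/def2-SVP in the gas phase, in electronic energy, between the reactant and the product, each at its lowest located minimum and a reaction energy of -51.4 kcal/mol at PBE0-D3(BJ)/def2-TZVP//B3LYP-D3(BJ)/def2-SVP in the gas phase, in electronic energy, between the reactant and the product, each at its lowest located minimum. The final pair gives a reaction energy of -54.9 kcal/mol at M06-2X/6-31G(d)//B3LYP-D3(BJ)/def2-SVP in the gas phase, in electronic energy, between the reactant and the product, each at its lowest located minimum and a reaction energy of -50.5 kcal/mol at M06-2X/6-311+G(d,p)//B3LYP-D3(BJ)/def2-SVP in the gas phase, in electronic energy, between the reactant and the product, each at its lowest located minimum.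

B: Back to the ring closure. How far does each level stand from the geometry's own?

A: Taking the levels in that order, set against B3LYP-D3(BJ)/def2-SVP, B3LYP-D3(BJ)/6-31G(d)//B3LYP-D3(BJ)/def2-SVP moves the barrier, counted from the reactant at its lowest located minimum, by 0.9 kcal/mol, which counts as about the same, both in electronic energy in the gas phase.

B: The next pair?

A: For this ring closure, set against B3LYP-D3(BJ)/def2-SVP, PBE0-D3(BJ)/def2-SVP//B3LYP-D3(BJ)/def2-SVP moves the barrier, counted from the reactant at its lowest located minimum, by 0.9 kcal/mol, which counts as about the same, both in electronic energy in the gas phase. With the other basis set, set against B3LYP-D3(BJ)/def2-SVP, PBE0-D3(BJ)/def2-TZVP//B3LYP-D3(BJ)/def2-SVP moves the barrier, counted from the reactant at its lowest located minimum, by 0.0 kcal/mol, which counts as about the same, both in electronic energy in the gas phase.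

B: And the final pair?

A: For the closure again, set against B3LYP-D3(BJ)/def2-SVP, M06-2X/6-31G(d)//B3LYP-D3(BJ)/def2-SVP moves the barrier, counted from the reactant at its lowest located minimum, by 0.8 kcal/mol, which counts as about the same, both in electronic energy in the gas phase. The series ends here: set against B3LYP-D3(BJ)/def2-SVP, M06-2X/6-311+G(d,p)//B3LYP-D3(BJ)/def2-SVP moves the barrier, counted from the reactant at its lowest located minimum, by 0.7 kcal/mol, which counts as about the same, both in electronic energy in the gas phase.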